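`FC(F)[C:5]#[N+:1][S-:7].O=S(=O)(c1ccc(Cl)cc1)[C:2]#[N:9]>>O=S(=O)(c1ccc(Cl)cc1)[c:2]1[s:7][n:1][c:5](C(F)F)[n:9]1`

`FC(F)(F)[C:5]#[N+:1][S-:7].O=S(=O)(c1ccc(Cl)cc1)[C:2]#[N:9]>>O=S(=O)(c1ccc(Cl)cc1)[c:2]1[s:7][n:1][c:5](C(F)(F)F)[n:9]1`

Taken from left to right as drawn, the one reaction is a 1,3-dipolar cycloaddition of a nitrile sulfide to a cyano group and so is the other.

Both the difluoromethyl member and the trifluoromethyl member take the same partner: a sulfonyl cyanide whose sulfur carries a chlorinated benzene ring, with its cyano group drawn as C2 triple-bonded to N9. On the left-hand side of each reaction stand two separate molecules, this cyanide and a nitrile sulfide. The nitrile sulfide has the atom chain C5, N1, S7, with a triple bond between C5 and N1, a positive formal charge on N1 and a negative one on S7. On the right-hand side stands one molecule with a five-membered ring, and it carries no formal charges. The ring atoms are C2, S7, N1, C5 and N9, in that order around the ring. Two bonds form, C5-N9 and S7-C2, and each joins the two molecules of the left-hand side. No bond between two atoms is gone: C5-N1 and N9-C2, triple on the left-hand side, stand on the right-hand side as bonds of the ring. The one group that is changed is a difluoromethyl group in the difluoromethyl member and a trifluoromethyl group in the trifluoromethyl member, where a fluorine takes the place of the hydrogen of that group. On both sides of both reactions this group is bonded directly to C5, an atom whose bonds change.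

The same structures, optimised at B3LYP-D3(BJ)/def2-SVP, are used for both kinds of energy, and the harmonic frequencies come from that level; a difference of 1.0 kcal/mol or less is too close to call; above that, the lower reaction energy is the more negative or less positive one; for both members the reaction energy is taken between the separate, relaxed molecules of the two sides, right-hand side less left-hand side; only the kind of energy changes; level and medium stay B3LYP-D3(BJ)/def2-SVP and the gas phase; free energy is meant at 298.15 K, with each molecule as an ideal gas at 1 atm; where two molecules become one, the free motion of two is traded for vibration in one, and the entropy so lost puts the reaction energy in free energy above the electronic one.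

Taken in electronic energy, the reaction energy is -66.7 kcal/mol in the difluoromethyl member's case and -67.8 kcal/mol in the trifluoromethyl member's: a difference of 1.1 kcal/mol, and the trifluoromethyl member lies lower.

For the reaction energy in free energy the calculation returns -49.1 kcal/mol for the difluoromethyl member and -50.5 kcal/mol for the trifluoromethyl member; the two differ by 1.4 kcal/mol, with the trifluoromethyl member the lower.

The difference, the trifluoromethyl member's reaction energy less the difluoromethyl member's, is itself a reaction energy: that of a formal exchange, the trifluoromethyl member's reaction run forwards and the difluoromethyl member's run backwards.

The step from electronic energy to free energy changes the reaction energy of the difluoromethyl member by +17.6 kcal/mol and that of the trifluoromethyl member by +17.3 kcal/mol; the difference between the two changes by 0.3 kcal/mol, from -1.1 kcal/mol to -1.4 kcal/mol.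

Within the class (40 counted pairs from 30 reactions), the median sizes are 16.8 kcal/mol for the shift of a reaction energy and 0.5 kcal/mol for the change of a difference; in eight pairs out of ten the change stays at 0.7 kcal/mol or less; a lower member can be named in electronic energy in 32 pairs: in free energy the same member is lower in 29, the other in none, and the call is too close in 3; this pair was itself counted.

For one more pair from the class, no correction is applied: the difference in electronic energy is taken over in free energy, and eight times out of ten that misses by 0.7 kcal/mol or less; the ranking is kept in 29 of 32 ranked pairs; single reaction energies are shifted at least twice as much, 16.8 kcal/mol against 0.5 kcal/mol in the median; whether the harmonic treatment is right in itself, these counts do not say.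

The rule, applied to this pair, misses by 0.3 kcal/mol, within the 0.7 kcal/mol allowed; and the trifluoromethyl member keeps the lower reaction energy from electronic energy to free energy.

How often such an estimate holds was counted on some computed cases of the class; for further cases it may hold less often.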